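`O=c1o[cH:9][cH:6][cH:4][c:7]1C(F)(F)F.C[C:3]#[C:2]Br>>C[C:3]1=[C:2](Br)[C@@H:9]2OC(=O)[C@@:7]1(C(F)(F)F)[CH:4]=[CH:6]2`

`O=c1o[cH:9][cH:6][cH:4][c:7]1Cl.C[C:3]#[C:2]Br>>C[C:3]1=[C:2](Br)[C@H:9]2OC(=O)[C@:7]1(Cl)[CH:4]=[CH:6]2`

As drawn, from left to right, either reaction is a Diels-Alder reaction of a 2-pyrone with an alkyne.

The trifluoromethyl member and the chloro member share one alkyne, a propyne with bromine on its terminal carbon: C2 carries the bromine atom, C3 the methyl group, and the two are joined by a triple bond. They also share the skeleton of the other partner, a six-membered lactone ring with a ring oxygen, a carbonyl carbon and four further ring carbons. Going round the ring from the oxygen, the atoms are C9, which bears a hydrogen, then C6, C4 and C7, and C7 is bonded to the carbonyl carbon. In either reaction two new bonds form: C7-C3 and C9-C2. No bond breaks. The C7-C4 and C6-C9 bonds drop to single bonds, C4-C6 rises to a double bond, and C3-C2 ends as a double bond. The one change lies in the group on C7: the trifluoromethyl member has a trifluoromethyl group there, the chloro member a chlorine atom. C7 gains a bond in the reaction, so the varied group sits directly on a reacting atom, and it stays on that atom in the product. The products are bridged bicyclic lactones with C7 and C9 as bridgeheads. Three bridges link these two atoms: the lactone unit, the C4-C6 double bond, and the C3-C2 double bond, which carries the methyl group on C3 and the bromine atom on C2.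

The barriers are told in electronic energy, all of them at B3LYP-D3(BJ)/def2-SVP; no structure is optimised anew in the solvent model: the geometries are the gas-phase ones; either member's barrier starts from the separated molecules; a gap is called only where it is larger than 1.0 kcal/mol. The trifluoromethyl member comes to a barrier of 18.3 kcal/mol in the gas phase, the chloro member to one of 16.2 kcal/mol; the gap is 2.1 kcal/mol, and the lower barrier is the chloro member's. In a conductor-like polarizable continuum model of acetonitrile one finds a barrier of 20.2 kcal/mol for the trifluoromethyl member and of 17.8 kcal/mol for the chloro member; between the two lies a gap of 2.4 kcal/mol, the chloro member being the lower. Set against the gas phase, the conductor-like model of acetonitrile moves the trifluoromethyl member's barrier by +1.9 kcal/mol and the chloro member's by +1.6 kcal/mol; the gap between the two, counted as the chloro member's barrier less the trifluoromethyl member's, changes from -2.1 kcal/mol to -2.4 kcal/mol, by 0.3 kcal/mol. Among 533 counted pairs that 315 reactions of the class form, by size, the median move is 1.2 kcal/mol for a barrier and 0.5 kcal/mol for a gap, and eight gaps of ten move by 0.9 kcal/mol or less; the order that is called in the gas phase, in 344 pairs, stands in the conductor-like model of acetonitrile in 308, is turned round in none and is too close to call in 36; this pair is among those counted. For a further pair of this class, take the gap in the gas phase as the estimate of the gap in the conductor-like model of acetonitrile, usually to within 0.9 kcal/mol; a single barrier is another matter: its median move, 1.2 kcal/mol, is at least twice the gap's, 0.5 kcal/mol; none of these numbers says how accurate the continuum model is. Worked on this pair: a move of 0.3 kcal/mol, within the 0.9 kcal/mol that eight of ten keep; the order of the two holds, with the chloro member the lower in the gas phase as in the conductor-like model of acetonitrile.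

How often such an estimate holds was counted on some computed cases of the class; for further cases it may hold less often.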